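A: Start with what sits around the ring in `N#C[C:9]1(C#N)[CH2:3][N:4]1c1ccc(-c2ccc(Cl)cc2)cc1>>N#C[C-:9](C#N)[N+:4](c1ccc(-c2ccc(Cl)cc2)cc1)=[CH2:3]`. The reactant holds a three-membered ring of two carbons and one nitrogen. C9 carries two cyano groups, C3 is a methylene with its two hydrogens, and N4 carries a phenyl ring that bears a chlorophenyl ring.

B: What changes on the way to the right-hand side?

A: C9-C3 breaks. N4-C3 rises to a double bond. On the right N4 bears a formal plus charge and C9 a formal minus charge, and the two cyano groups and the aryl substituent stay where they were. As drawn, from left to right, this step is a ring opening of an aziridine to an azomethine ylide.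

B: So there is one saddle point between those two structures. How high is it, and what is that height counted in? Does the figure stay put under another functional? Does it stay put in a continuum solvent?

A: Take the conventions before any figure: the level is ωB97M-V/def2-TZVP//B3LYP-D3(BJ)/def2-SVP in the gas phase and the energies are given in electronic energy, unless something else is named; a barrier is counted from the reactant at its lowest located minimum. For this opening of the ring, the calculation finds a barrier of 32.4 kcal/mol in electronic energy above the reactant at its lowest located minimum at ωB97M-V/def2-TZVP//B3LYP-D3(BJ)/def2-SVP in the gas phase.

B: Now hold the geometries and exchange the method. What comes out?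

A: With the saddle point and the minima on both sides kept as optimised at B3LYP-D3(BJ)/def2-SVP, the barrier in electronic energy above the reactant at its lowest located minimum in the gas phase comes to 24.3 kcal/mol at B3LYP-D3(BJ)/def2-SVP, 24.9 kcal/mol at B3LYP-D3(BJ)/def2-TZVP, 28.7 kcal/mol at PBE0-D3(BJ)/def2-TZVP, 30.8 kcal/mol at ωB97X-D/def2-TZVP and 32.4 kcal/mol at ωB97M-V/def2-TZVP.

B: Measure those against the level that made the geometries. What does the basis change alone do?

A: In electronic energy in the gas phase, the change from B3LYP-D3(BJ)/def2-SVP to B3LYP-D3(BJ)/def2-TZVP//B3LYP-D3(BJ)/def2-SVP moves the barrier, counted from the reactant at its lowest located minimum, by 0.6 kcal/mol, which counts as about the same.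

B: And the two other functionals on that basis, taken one at a time?

A: In electronic energy in the gas phase, the change from B3LYP-D3(BJ)/def2-SVP to PBE0-D3(BJ)/def2-TZVP//B3LYP-D3(BJ)/def2-SVP raises the barrier, counted from the reactant at its lowest located minimum, by 4.4 kcal/mol. In electronic energy in the gas phase, the change from B3LYP-D3(BJ)/def2-SVP to ωB97X-D/def2-TZVP//B3LYP-D3(BJ)/def2-SVP raises the barrier, counted from the reactant at its lowest located minimum, by 6.6 kcal/mol.

B: Last come the continuum solvents. What happens in the first of the two, under each model?

A: Going from the gas phase to a conductor-like polarizable continuum model of acetonitrile at B3LYP-D3(BJ)/def2-SVP, in electronic energy, lowers the barrier, counted from the reactant at its lowest located minimum, by 2.0 kcal/mol. Going from the gas phase to the SMD (solvation model based on density) continuum model of acetonitrile at B3LYP-D3(BJ)/def2-SVP, in electronic energy, lowers the barrier, counted from the reactant at its lowest located minimum, by 1.8 kcal/mol.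

B: And in the second solvent, again under each model?

A: Going from the gas phase to a conductor-like polarizable continuum model of toluene at B3LYP-D3(BJ)/def2-SVP, in electronic energy, moves the barrier, counted from the reactant at its lowest located minimum, by 0.9 kcal/mol, which counts as about the same. Going from the gas phase to the SMD (solvation model based on density) continuum model of toluene at B3LYP-D3(BJ)/def2-SVP, in electronic energy, lowers the barrier, counted from the reactant at its lowest located minimum, by 1.2 kcal/mol.

B: Where does the step lead, then, with the ring open?

A: The step has a reaction energy in electronic energy between the minima at the two ends of the path at B3LYP-D3(BJ)/def2-SVP in the gas phase that comes to -1.6 kcal/mol. The step shows a reaction energy in electronic energy between the minima at the two ends of the path at ωB97M-V/def2-TZVP//B3LYP-D3(BJ)/def2-SVP in the gas phase that comes to 6.5 kcal/mol.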